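Start with what hangs on the reacting atoms in `C/[CH:7]=[N+:3](/C)[O-:1].C[C:2](C)=[N:8]C(F)(F)F>>C[C@@H:7]1[N:3](C)[O:1][N:8](C(F)(F)F)[C:2]1(C)C`. In the nitrone, C7 carries a methyl group and a hydrogen, and N3 carries a methyl group and O1; in the imine, C2 carries two methyl groups and N8 carries a trifluoromethyl group. As drawn, from left to right, this step is a 1,3-dipolar cycloaddition of a nitrone to an imine. This way round is one of two ways in which these two partners could add; calculation alone does not settle which way such partners take in an experiment. The nitrone is drawn with a double bond from C7 to N3, a positive charge on N3 and a negative charge on O1. The imine is drawn with a double bond from C2 to N8 and no charges. On the right stands one uncharged molecule with a saturated ring of five atoms: C7, N3, O1, N8 and C2. The new bonds are C7-C2, between two carbons, and O1-N8, between oxygen and nitrogen. C7-N3 drops to a single bond, and C2-N8 drops to a single bond. In the product, C7 is drawn as a stereocentre, with its hydrogen and methyl group beside N3 and C2. C2 now has four carbon or nitrogen neighbours: its two methyl carbons, C7 and N8. One set of geometries, optimised at B3LYP-D3(BJ)/def2-SVP, serves both levels; electronic energies in the gas phase are used throughout; each reaction energy is taken between the separate, relaxed molecules of the two sides. For this step the calculation gives a reaction energy of 9.7 kcal/mol at B3LYP-D3(BJ)/def2-SVP and of 19.3 kcal/mol at B3LYP-D3(BJ)/def2-TZVP: the reaction energy shifts by +9.6 kcal/mol. In this class, with 73 steps counted, the shift has a median of +7.7 kcal/mol, eight of ten from +6.9 kcal/mol to +9.6 kcal/mol; this step is not among those counted; it lies at the upper end of that span. For a further step in this class, add 7.7 kcal/mol to its reaction energy at B3LYP-D3(BJ)/def2-SVP to estimate the one at B3LYP-D3(BJ)/def2-TZVP, allowing 1.9 kcal/mol (how far that span reaches from its median); it is the shift's spread that the margin measures: how near either level comes to the true value is another matter. This step by the rule: 9.7 kcal/mol plus 7.7 kcal/mol comes to 17.4 kcal/mol; at B3LYP-D3(BJ)/def2-TZVP the calculation gives 19.3 kcal/mol, 1.9 kcal/mol away, inside the margin. With the geometries unchanged, a better level, ωB97M-V/def2-TZVP, gives this step a reaction energy of +8.0 kcal/mol.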